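The drawing `C/[N:8]=[CH:3]/[C:7](C(=O)C(F)(F)F)=[C:4](/C)[CH3:1]>>C[NH:8]/[CH:3]=[C:7](/C(=O)C(F)(F)F)[C:4](C)=[CH2:1]` puts a methyl group on the imine nitrogen N8, a single hydrogen on C3, the trifluoroacetyl group on C7 and two methyl groups on C4. One of those two methyl groups is the carbon C1, and it carries H1, the hydrogen that moves. H1-C1 breaks and H1-N8 forms. The chain that joins the two ends runs C1, C4, C7, C3, N8. Along it C1-C4 rises to a double bond and C7-C3 rises to a double bond, while C4-C7 drops to a single bond and C3-N8 drops to a single bond. The step drawn here, read from left to right, is a [1,5] sigmatropic shift of hydrogen from a methyl group, cis to the imine carbon and facing the lone pair of nitrogen, to the nitrogen of a 1-azadiene, giving a dienamine.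

The forecaster expected the barrier to be set by the long distance that the hydrogen must bridge. It reasoned that the trifluoroacetyl group on C7 should loosen the bond from C1 to H1. It argued that nitrogen should be a better hydrogen acceptor than carbon. It concluded that these two features should take only some of that cost away. The forecaster pictured the moving hydrogen and the shifting double bonds as one coupled event. It expected H1 to stand roughly midway between C1 and N8 at the saddle, with the two bonds to H1 changing together. It expected a central transition state and a path in a single smooth stage.

Now to the calculation. What follows is electronic energy at B3LYP-D3(BJ)/def2-SVP in the gas phase, with each barrier counted from the minimum at the reactant end of the path, wherever nothing else is named. The charges are IAO charges and the bond orders are of Wiberg's kind, in the IAO basis.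

On the two bonds to H1, the point at 49% of the stretch of the path in which the bonds change has an electronic energy at B3LYP-D3(BJ)/def2-SVP in the gas phase of 17.3 kcal/mol above the minimum at the reactant end of the path, with 1.41 Å for H1-N8 (bond order 0.35), 1.30 Å for H1-C1 (0.53). Where does the transition state lie? 52% of the stretch of the path in which the bonds change lies before the transition state. The blind forecast that the transition state would be central holds: judged by how far the bond changes have come at the transition state, 48% on average (under 40% early, over 60% late), the transition state is central; the per cent of the stretch says where it lies on the way, which is another measure.

How high does the path go at that transition state? The calculation gives a 22.3 kcal/mol barrier above the minimum at the reactant end of the path, in electronic energy at ωB97M-V/def2-TZVP//B3LYP-D3(BJ)/def2-SVP in the gas phase. The path itself carries a 17.6 kcal/mol barrier above the minimum at the reactant end of the path, in electronic energy at B3LYP-D3(BJ)/def2-SVP in the gas phase. The blind forecast of 29.0 kcal/mol for the barrier in electronic energy above the minimum at the reactant end of the path at B3LYP-D3(BJ)/def2-SVP in the gas phase proved 11.4 kcal/mol too high.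

Do H1-C1 and H1-N8 change in one go or one after the other? H1-N8 has made half of its change by 53% of the stretch of the path in which the bonds change. H1-C1 has made half of its change by 51% of that stretch. The blind forecast that the two bonds would change together along the path is left without a verdict here. Turning to the shape of the path, the forecast that the path would run in one stage holds: along the path the bonds change in one stage.

Back to H1-N8 and H1-C1: the point at 73% of the stretch of the path in which the bonds change has an electronic energy at B3LYP-D3(BJ)/def2-SVP in the gas phase of 6.1 kcal/mol above the minimum at the reactant end of the path, with 1.05 Å for H1-N8 (bond order 0.75), 1.71 Å for H1-C1 (0.12). At 73% of that stretch the path is not yet at its end: the energy there lies 13.6 kcal/mol above the minimum at the product end of the path. The step has a reaction energy of -7.5 kcal/mol between the minima at the two ends of the path, in electronic energy at B3LYP-D3(BJ)/def2-SVP in the gas phase.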